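Let us put the step on the board and read it slowly: `COC(=O)[c:3]1[cH:6][cH:9]o[cH:8]1.FC(F)[CH:7]=[O:2]>>COC(=O)[C:3]1=[CH:6][C@@H:9]2O[C@H:8]1[O:2][C@H:7]2C(F)F`. On the left stands a ring of five atoms, one of them an oxygen. C8 and C9 are the two ring carbons bonded to that oxygen. C8 has C3 as its other ring neighbour, and C3 carries the ester group; C9 has C6 as its other ring neighbour, and C6 carries a hydrogen. So the ester group stands on an atom bonded to C8. In the partner, C7 carries a hydrogen and the difluoromethyl group, and it is double-bonded to O2.

Reading across the arrow, we see that two bonds form, C9-C7 and C8-O2. C6-C3 rises to a double bond, and C9-C6, C3-C8 and C7-O2 each drop to a single bond. As drawn, from left to right, this step is a hetero-Diels-Alder reaction of a diene with a heterodienophile.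

Now we have two ends on the board and a saddle point between them, and the questions begin. How high does that saddle point stand above the two separate molecules? How much does the number move when we keep the structures and change the level? And where does the step end, in energy, relative to where it began?

Let us fix our convention: unless something else is named, barriers are counted from the separated molecules and given in electronic energy, in the gas phase, at ωB97M-V/def2-TZVP//B3LYP-D3(BJ)/def2-SVP. For our step the calculation gives an 18.8 kcal/mol barrier at ωB97M-V/def2-TZVP//B3LYP-D3(BJ)/def2-SVP in the gas phase, in electronic energy, above the separated molecules.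

Next comes the whole row of levels, so that we can look along it. Keeping the structures of the saddle point and of the minima on both sides as B3LYP-D3(BJ)/def2-SVP gave them, the barrier in electronic energy above the separated molecules in the gas phase is 16.8 kcal/mol at B3LYP-D3(BJ)/def2-SVP, 20.7 kcal/mol at B3LYP-D3(BJ)/def2-TZVP, 12.9 kcal/mol at PBE0-D3(BJ)/def2-SVP, 18.2 kcal/mol at ωB97X-D/def2-SVP and 18.8 kcal/mol at ωB97M-V/def2-TZVP.

Now we take each shift in turn, read against the level that produced the structures. With B3LYP-D3(BJ)/def2-SVP as the reference, B3LYP-D3(BJ)/def2-TZVP//B3LYP-D3(BJ)/def2-SVP gives a barrier, counted from the separated molecules, that is 3.9 kcal/mol higher, in electronic energy in the gas phase. Next on the board, with B3LYP-D3(BJ)/def2-SVP as the reference, PBE0-D3(BJ)/def2-SVP//B3LYP-D3(BJ)/def2-SVP gives a barrier, counted from the separated molecules, that is 3.9 kcal/mol lower, in electronic energy in the gas phase. And for the third of these, with B3LYP-D3(BJ)/def2-SVP as the reference, ωB97X-D/def2-SVP//B3LYP-D3(BJ)/def2-SVP gives a barrier, counted from the separated molecules, that is 1.4 kcal/mol higher, in electronic energy in the gas phase.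

That leaves the end of the path and our remaining question. The step shows a 5.6 kcal/mol reaction energy at B3LYP-D3(BJ)/def2-SVP in the gas phase, in electronic energy, between the minima at the two ends of the path. The same step has a 0.0 kcal/mol reaction energy at ωB97M-V/def2-TZVP//B3LYP-D3(BJ)/def2-SVP in the gas phase, in electronic energy, between the minima at the two ends of the path.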